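What can be trusted here before any number is seen? Only the drawing. The reactant is `C=[CH:5][C:10](C)([OH:8])[N:6](C)[C:9](N)=[O:2]`. C10 carries a methyl group, the hydroxyl group made of O8 and H8, the vinyl group through C5, and the nitrogen N6. N6 bears a methyl group of its own and is joined on its other side to C9. C9 holds an amino group and is double-bonded to O2. The product is `C=[CH:5][C:9](N)([OH:2])[N:6](C)[C:10](C)=[O:8]`. There the vinyl group stands on C9 and the former H8 on O2.

Which bonds have to change for that? C10-C5 breaks and C9-C5 forms. O8-H8 breaks and O2-H8 forms. C10-O8 rises to a double bond, and C9-O2 drops to a single bond. The reacting atoms form a ring of six atoms at the transition state.

What would one say from the structures alone? The forecaster reasoned that cutting a carbon-carbon single bond in a neutral molecule with no outside help should be costly. It thought that the vinyl group and the carbonyl group growing at O8 would ease the cleavage somewhat, and it expected a high barrier all the same. The forecaster judged that the two ends trade like for like, so the transition state should sit midway. On the hydrogen, the forecaster argued that H8 would turn acidic as C10 took on carbonyl character and would leave O8 early. It assumed that O2 would accept H8 only once C9 had begun to bind C5. The forecaster concluded that the path would run in two stages through one transition state, with the hydrogen's departure expected ahead of the carbon reorganisation.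

Two conventions have to be fixed before anything is quoted. For the energies, the level is B3LYP-D3(BJ)/def2-SVP in the gas phase and the energies are given in electronic energy, unless something else is named; a barrier is counted from the minimum at the reactant end of the path. For the bonds, by bond order is meant the Wiberg bond order in the IAO basis, by charge the IAO charge.

Where does H8 stand between its two oxygens near the start of the stretch, and where is C5? In the calculation, at 26% of the stretch of the path in which the bonds change the electronic energy at B3LYP-D3(BJ)/def2-SVP in the gas phase is 51.7 kcal/mol above the minimum at the reactant end of the path, with C9-C5 at 2.42 Å (bond order 0.03), O2-H8 at 1.28 Å (0.35), C10-C5 at 1.94 Å (0.73), O8-H8 at 1.20 Å (0.50).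

That raises the question of sequence between the hydrogen and the new carbon-carbon bond. According to the computed path, along the path O2-H8 changes before C9-C5. The forecaster's guess that O2 would accept H8 only once C9 had begun to bind C5 does not hold. Concerning the two bonds to H8, the blind forecast that O8-H8 would change before O2-H8 along the path does not hold: along the path O8-H8 and O2-H8 change together. The forecast that the path would run in two stages does not hold: the path has a single stage.

How high is the top of the path? The climb comes out as a 72.5 kcal/mol barrier in electronic energy above the minimum at the reactant end of the path at B3LYP-D3(BJ)/def2-SVP in the gas phase. A second level on the same geometry yields a 75.6 kcal/mol barrier in electronic energy above the minimum at the reactant end of the path at ωB97M-V/def2-TZVP//B3LYP-D3(BJ)/def2-SVP in the gas phase. On the height, the blind forecast of 40.0 kcal/mol for the barrier in electronic energy above the minimum at the reactant end of the path at B3LYP-D3(BJ)/def2-SVP in the gas phase came out 32.5 kcal/mol too low.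

And where on the path is that top? The transition state lies at 60% of the stretch of the path in which the bonds change. As to its position, the blind forecast that the transition state would be central does not hold: judged by how far the bond changes have come, the transition state is late.

What remains to look at is the product end: how close C5 has come to C9, and what is left between C5 and C10. Near the end of the stretch, at 96% of the stretch of the path in which the bonds change the electronic energy at B3LYP-D3(BJ)/def2-SVP in the gas phase is 53.6 kcal/mol above the minimum at the reactant end of the path, with C9-C5 at 1.91 Å (bond order 0.74), O2-H8 at 0.99 Å (0.74), C10-C5 at 2.41 Å (0.04), O8-H8 at 1.69 Å (0.12).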